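The forecaster could see the structures, the bonds that change, the level and the medium. It could see no number of the calculation. I start where it started, with the drawing: `C[C:3](N)=[C:9](C)C.C[C:8](N)=[O:4]>>C[C:8]1(N)[O:4][C:9](C)(C)[C:3]1(C)N`. Partner A is `C[C:9](C)=[C:3](C)N`, which bears C3 and C9, and partner B is `C[C:8](N)=[O:4]`, which bears O4 and C8. I read the atoms off one by one. C3 bears a methyl group and an amino group. C9 bears two methyl groups. C8 bears a methyl group and an amino group, and it holds O4 by a double bond. C8-C3 and O4-C9 are the two new bonds. C3-C9 drops to a single bond, and C8-O4 drops to a single bond. The product holds a ring of four atoms: C8, O4, C9 and C3.

Now the forecaster's line of thought. The forecaster pictured one concerted four-centre addition with no intermediate. It reasoned that orbital symmetry would disfavour such an addition. It argued that the amino group on C3 should make C9 the electron-rich end of partner A. The forecaster judged the pairing of C9 with O4 to be mismatched in polarity, so charge transfer should do little to lower the barrier. It assumed that the nitrogen lone pair on C8 would deactivate the carbonyl group as well. The forecaster concluded with a figure for the barrier. It expected C8-C3 to stand longer than O4-C9 at the transition state, since carbon-carbon bonds should form over longer distances. It reasoned that the reaction should be close to thermoneutral or uphill, so the transition state should sit in the middle of the path.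

I turn to the calculation, and I take geometry ahead of energy. The path has a single stage, and the saddle point carries a single imaginary frequency of 942i cm-1. I start with the new carbon-carbon bond. The optimised structure has C8-C3 measuring 2.07 Å at the transition state. The forecast of 2.10 Å for C8-C3 is 0.03 Å longer than the calculated value and counts as a hit. The path ends with C8-C3 measuring 1.57 Å at the product end of the path. On the oxygen side the saddle point has O4-C9 measuring 2.00 Å at the transition state. The forecast of 2.00 Å for O4-C9 is exactly the calculated value and counts as a hit. This bond ends the path with O4-C9 measuring 1.45 Å at the product end of the path. The motion at the saddle point comes next. C8-C3 makes up 56% of the stretching of the two forming bonds in the imaginary mode.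

I turn to the electrons. The charges are IAO charges and the bond orders are of Wiberg's kind, in the IAO basis, at B3LYP-D3(BJ)/def2-SVP. The saddle point shows a bond order of 0.40 for C8-C3 at the transition state and a bond order of 0.30 for O4-C9. The two drawn double bonds carry a bond order of 1.16 for C3-C9 and a bond order of 1.17 for C8-O4. C8-C3 has made 43% of its change in bond order, and O4-C9 has made 33% of its change in bond order. I also note a synchronicity of 0.86 at the transition state. On average the two forming bonds stand at 38% of their change in bond order at the transition state. The blind forecast that the transition state would be central does not hold: the transition state is early.

I track the four reacting atoms in turn. I find a charge of 0.09 e on C3 at the reactant end of the path, then a charge of -0.05 e on C3 at the transition state. Partner A's other atom has a charge of -0.05 e on C9 at the reactant end of the path, then a charge of 0.26 e on C9 at the transition state. In partner B I find a charge of -0.48 e on O4 at the reactant end of the path, then a charge of -0.63 e on O4 at the transition state. Its carbon has a charge of 0.45 e on C8 at the reactant end of the path, then a charge of 0.44 e on C8 at the transition state.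

Energies are all that remain. Unless something else is named, an energy here is an electronic energy at ωB97M-V/def2-TZVP on geometries from B3LYP-D3(BJ)/def2-SVP in the gas phase, and a barrier is counted from the complex of the two partners. The step carries a reaction energy of 8.5 kcal/mol in electronic energy between the minima at the two ends of the path at ωB97M-V/def2-TZVP//B3LYP-D3(BJ)/def2-SVP in the gas phase. I look at the frontier orbitals once. The gap from the HOMO of partner B to the LUMO of partner A at B3LYP-D3(BJ)/def2-SVP, 7.9 eV, is larger than the gap from the HOMO of partner A to the LUMO of partner B at B3LYP-D3(BJ)/def2-SVP, 5.9 eV. What does it cost to bend the two partners? The electronic distortion energy of partner A at B3LYP-D3(BJ)/def2-SVP in the gas phase, 21.1 kcal/mol, is smaller than that of partner B, 22.7 kcal/mol. The 21.1 kcal/mol of electronic energy to distort partner A, the 22.7 kcal/mol of electronic energy to distort partner B and the electronic interaction energy of 14.0 kcal/mol between them add up to the barrier of 57.8 kcal/mol in electronic energy above the separated molecules at B3LYP-D3(BJ)/def2-SVP in the gas phase. One number is left to set down for the climb. The calculation gives a 65.6 kcal/mol barrier in electronic energy above the complex of the two partners at ωB97M-V/def2-TZVP//B3LYP-D3(BJ)/def2-SVP in the gas phase. The blind forecast of 47.0 kcal/mol for the barrier in electronic energy above the complex of the two partners at ωB97M-V/def2-TZVP//B3LYP-D3(BJ)/def2-SVP in the gas phase lies 18.6 kcal/mol under the calculated value.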